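The forecaster could see the structures and the level and medium of the calculation, and it could not see a single number from that calculation. The reaction as drawn is `O(c1cc(C[C@H]2CN([C@@H](Cc3ccccc3)C[N:2]2CCC[CH2:3][Br:4])C(=O)C)cc(OC)c1O)C>>[C@H]1(Cc2cc(c(c(c2)OC)O)OC)CN([C@H](C[N+:2]21[CH2:3]CCC2)Cc1ccccc1)C(C)=O.[Br-:4]`.

This is a cyclisation in which an amine displaces bromide from its own chain.

What do the structures show? In the reactant, N2 carries a chain of four carbons that ends in C3, and C3 carries Br4. In the products, N2-C3 is a new bond, C3-Br4 is lost, N2 bears a formal positive charge, and bromide stands as an anion.

What should such a step cost? The forecaster pictured the lone pair of N2 attacking C3 from the rear with bromide leaving. It reasoned that two neutral groups would become a cation and an anion. The forecaster expected the transition state in the gas phase to pay for that charge separation through internal electrostatics alone. The forecaster thought the tether would hold N2 near C3. It judged that this arrangement and a good leaving group would partly offset the cost.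

What should the transition state look like? The forecaster reasoned that bromide would have to stretch far before an ion pair became favourable. It argued that the new bond would have to be well developed to hold the charge together. The forecaster expected the ring constraint to favour a fairly compact geometry.

How high is the climb?

The neural network potential OrbMol v2 yielded both energies and geometries.

As for the energies, the measure is gas-phase electronic energy, from the minimum at the start of the path. The step faces a 25.7 kcal/mol barrier, and the blind guess of 25.0 kcal/mol for the barrier lay 0.7 kcal/mol too low. Its two sides are set apart by a 2.1 kcal/mol reaction energy, from one end of the path to the other, where the products stay together as an ion pair. The path was traced from a single starting conformer.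

What of the new bond? For the bonds, GFN2-xTB provided the bond orders, of Wiberg's kind. The product has an N2-C3 distance of 1.51 Å at the path's end. The computed saddle point shows an N2-C3 length of 2.05 Å at the saddle, and the forecast of 2.05 Å for N2-C3 was right to the printed digit. The same structure carries a bond order of 0.33 for N2-C3.

And the bond that breaks? The saddle point gives it a bond order of 0.54 for C3-Br4. The reactant has C3-Br4 measuring 1.95 Å at the path's reactant end. The saddle point shows C3-Br4 measuring 2.52 Å in the transition state, and the forecast of 2.60 Å for C3-Br4 was 0.08 Å too long. The potential imitates ωB97M-V in def2-TZVPD. The uphill reaction energy belongs to the gas phase. A polar solvent stabilises the ammonium and bromide ions, and there such a ring closure runs downhill.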